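`CC(=O)[N-:4][N+:6](C)=[CH2:5].Br[C:2]#[CH:1]`

Two bonds have to be made, C5-C1 and N4-C2, while C5-N6 and C1-C2 each give up one bond and stay in place, as `CC(=O)[N-:4][N+:6](C)=[CH2:5].Br[C:2]#[CH:1]>>CC(=O)[N:4]1[N:6](C)[CH2:5][CH:1]=[C:2]1Br` shows. The step drawn here, read from left to right, is a 1,3-dipolar cycloaddition of an azomethine imine to an alkyne.

The three-atom unit is `CC(=O)[N-:4][N+:6](C)=[CH2:5]`, and its chain runs from N4 through N6 to C5. N4 carries the formal negative charge and an acetyl group, attached through the carbonyl carbon. N6 carries the formal positive charge and a methyl group. It is joined to N4 by a single bond and to C5 by a double bond. C5 is a methylene end with two hydrogens and no other substituent. The two charges stand on neighbouring nitrogens, so the molecule as a whole is neutral.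

The partner is `Br[C:2]#[CH:1]`, bromoethyne, a two-carbon alkyne with a different substituent at each end. C2 bears the bromine and C1 bears the hydrogen.

As drawn, the two ends of the chain meet the two ends of the alkyne. The methylene carbon C5 takes the hydrogen-bearing carbon C1, so C5-C1 forms. The acylated nitrogen N4 takes the bromine-bearing carbon C2, so N4-C2 forms. C5-N6 drops to a single bond, and C1-C2 drops to a double bond. N6 stays bonded to N4 throughout.

The product `CC(=O)[N:4]1[N:6](C)[CH2:5][CH:1]=[C:2]1Br` holds a new five-membered ring with two bonded nitrogens and one carbon-carbon double bond, and the formal charges are gone. N4 now bears the acetyl group and two ring bonds, N6 bears the methyl group, C5 is a ring methylene, C1 is a ring carbon with one hydrogen, and C2 is a ring carbon with the bromine.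

Counted from the separated molecules; in this class two molecules meet at the saddle point; all at B3LYP-D3(BJ)/def2-SVP, geometries and harmonic frequencies too, as ideal gases at 298.15 K and 1 atm each. A Gibbs free energy of activation adds to the electronic barrier the changes in zero-point energy, thermal enthalpy and, times minus the temperature, entropy. A correction of +12.0 kcal/mol leads from 8.1 kcal/mol in electronic energy to 20.1 kcal/mol in free energy. The entropy term alone comes to +11.8 kcal/mol: at the saddle point two molecules move as one unit, and free motion has turned into vibration. 54 reactions counted for the class: a median correction of +13.2 kcal/mol, four in five between +11.7 kcal/mol and +15.0 kcal/mol; here it lies inside that range. For a further reaction of the class: its electronic barrier plus 13.2 kcal/mol, margin 1.8 kcal/mol: enough in at least four of five counted reactions. For this reaction the sum is 21.3 kcal/mol, the computed barrier 20.1 kcal/mol: a gap of 1.2 kcal/mol, inside the margin.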